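`[C:3]([CH2:1]Oc1ccc(-c2ccccc2)cc1)(=[O:4])[N:6]1[CH2:2]CC(C[CH2:5]1)N1CCCCC1`

The part that moves is the bond C3-N6, the link between the carbonyl carbon and the ring nitrogen of this amide: `[C:3]([CH2:1]Oc1ccc(-c2ccccc2)cc1)(=[O:4])[N:6]1[CH2:2]CC(C[CH2:5]1)N1CCCCC1`. What happens here is a turn around the bond from carbon to nitrogen of a tertiary amide. Around that bond, N6 carries the ring carbons C2 and C5, while C3 carries O4 and C1. From C1 an oxygen leads out to a biphenyl group, and another piperidine hangs on the ring position opposite N6. OrbMol v2 (a neural network potential) produced both energies and geometries.

A forecaster took this case on blind, with the structures, the kind of step and a remark on the starting form before it, and no number. It reasoned that the nitrogen lone pair was delocalised into the carbonyl at the start, and that the turn had to pass through a geometry with that lone pair perpendicular to the carbonyl pi system, losing the conjugation at the transition state. It saw the outer piperidine sitting opposite the nitrogen, concluded that the turn simply swapped the ring methylenes, and put the energy change near zero, with only the folding of the side chain and the outer ring to tell the ends apart. It judged the barrier ordinary for a dialkyl amide in the gas phase, with nothing around the molecule to stabilise the polar ground state. It thought the electron-withdrawing aryloxy group beside the carbonyl raised that barrier a little, while crowding between the ring methylenes and the side chain, released at the saddle point, lowered it somewhat, and it let those effects cancel. Finally it pictured the nitrogen pyramidalising at the transition state and the axis stretching towards a single bond.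

Now the calculation. OrbMol v2 was trained to match ωB97M-V with def2-TZVPD. Follow the atoms first. The side of O4 is held by C5 at the start and by C2 at the end. The drawing makes C5 and C2 equivalent: the two ends differ only in how the rest is folded. The dihedral angle O4-C3-N6-C5 goes from about 0° through 60° in the transition structure to about -165°. The dihedral angle O4-C3-N6-C2 passes from about 180° at the start to -62° at the transition state and to about -5° at the end. At the transition state C5 and C2 straddle the carbonyl plane and lean toward O4. Next comes the axis itself. C3-N6 is 1.36 Å at the start, 1.44 Å at the saddle point and 1.36 Å at the end. For the axis at the transition state the guess, 1.44 Å, equals what was computed. At the start the sum of the three bond angles at N6 is 360°, at the saddle point about 330°, at the end 356°. The frame around the carbonyl follows along. C3-O4 reads 1.20 Å at the transition state, against 1.21 Å at the start and 1.21 Å at the end. At the start C3-C1 is 1.53 Å, at the saddle point 1.51 Å, at the end 1.53 Å.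

What does the turn cost? The measure is gas-phase electronic energy, from the starting form. The turn carries a 14.6 kcal/mol barrier. The barrier is that of a single initial conformer. The guess for the barrier, 15.5 kcal/mol, proved 0.9 kcal/mol too high. The same saddle point then costs 13.0 kcal/mol for the reverse step. The second minimum sits 1.6 kcal/mol above the first. On the end minus the start the forecaster named 0.2 kcal/mol, which is 1.4 kcal/mol too low. Just one of the two ways over the top was followed.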